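`CC/[CH:8]=[CH:2]\[O:4][CH2:3]/[CH:6]=[CH:1]/C`

One bond has to be made and one broken: C8-C1 forms and O4-C3 breaks, as drawn in `CC/[CH:8]=[CH:2]\[O:4][CH2:3]/[CH:6]=[CH:1]/C>>CC[C@@H:8]([C@@H:1](C)[CH:6]=[CH2:3])[CH:2]=[O:4]`. As drawn, from left to right, this step is a Claisen-type [3,3]-sigmatropic rearrangement of an allyl vinyl or allyl aryl ether, sulfide or amine.

The starting material is an open-chain ether, and O4 links its two carbon chains. On one side O4 carries C2, which bears one hydrogen and is double-bonded to C8; C8 bears one hydrogen and an ethyl group. Across C8-C2 the ethyl group and O4 stand cis as drawn. On the other side O4 carries C3, a methylene carbon joined to C6; C6 bears one hydrogen and is double-bonded to C1, and C1 bears one hydrogen and a methyl group. Across C6-C1 the methyl group and C3 stand trans as drawn. The two carbons that must meet, C8 and C1, are linked through the chain of C2, O4, C3 and C6. At the saddle point the reacting atoms C8, C2, O4, C3, C6 and C1 form a ring of six atoms, a chair.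

C2-O4 rises to a double bond and C3-C6 rises to a double bond. C8-C2 drops to a single bond and C6-C1 drops to a single bond. The product is an open-chain aldehyde: C2 and O4 are now its formyl group, and C6 and C3 its terminal vinyl group. The new bond C8-C1 joins two stereocentres, drawn with a defined configuration: C8 bears hydrogen, the ethyl group and the formyl group, and C1 bears hydrogen, the methyl group and the vinyl group.

Counted from the reactant at its lowest located minimum: electronic energies, gas phase, geometries from B3LYP-D3(BJ)/def2-SVP throughout. From B3LYP-D3(BJ)/def2-SVP to B3LYP-D3(BJ)/def2-TZVP this step's barrier goes from 25.7 kcal/mol to 24.7 kcal/mol: by -1.0 kcal/mol. Over 2,091 steps of the class, computed alike, that change has a median of -1.3 kcal/mol; its middle eight tenths run from -2.2 kcal/mol to -0.1 kcal/mol: this step lies inside that span. For a next step of this class computed alike: add the class's median to the barrier at B3LYP-D3(BJ)/def2-SVP and allow for 1.2 kcal/mol: so near the sum came to the barrier at B3LYP-D3(BJ)/def2-TZVP in eight of ten or more of these steps. For this step the sum is 24.4 kcal/mol and the barrier at B3LYP-D3(BJ)/def2-TZVP 24.7 kcal/mol: 0.3 kcal/mol apart, within the allowance.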